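The reactant `C=[CH:3][C:7](=O)[NH:4]C` is a secondary amide. The carbonyl carbon C7 carries three neighbours: the carbonyl oxygen, the nitrogen N4 and the vinyl carbon C3. N4 bears a methyl group and the hydrogen H4; C3 is one end of a carbon-carbon double bond whose other end is a methylene group. The products are `C[N:4]=[C:7]=O` and `C=[CH2:3]`. Setting the two sides next to each other gives the list of changes: C3-H4 forms, N4-H4 breaks, C7-C3 breaks, and N4-C7 rises to a double bond. H4, N4, C7 and C3 are the reacting atoms, and at the transition state they form a ring of four atoms. The methyl group on N4 and the methylene group next to C3 appear unchanged on both sides.

How far should each bond have changed at the saddle point? The forecaster reasoned that the transfer of the hydrogen would run ahead of the cleavage between the two carbon atoms. It mistook the bond from nitrogen to hydrogen, which in an amide is strong, for a moderately weak one, and reasoned that the nitrogen would readily build up its double bond to the carbonyl carbon. The forecaster thought that C3 could not part from C7 until it had taken on enough bonding to the hydrogen. One would therefore expect a stretched N4-H4 beside a C7-C3 that is lengthened but comparatively intact.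

The geometry of the saddle point shows 1.26 Å for C3-H4 and 1.50 Å for N4-H4 and 1.73 Å for C7-C3 at the transition state. On the bond from nitrogen to hydrogen: the forecast of 1.35 Å for N4-H4 was 0.15 Å too short, which counts as a hit. On the bond between the two carbon atoms: the forecast of 2.05 Å for C7-C3 was 0.32 Å too long.

Lengths of bonds between different elements are awkward to set against each other, and bond orders serve here; by bond order is meant the Wiberg bond order in the IAO basis, by charge the IAO charge, at B3LYP-D3(BJ)/def2-SVP on the data set's geometries. On the hydrogen's old bond, the calculation gives this share: N4-H4 has made 69% of its change in bond order at the transition state. For the carbon-carbon bond, C7-C3 has made 37% of its change in bond order. On these two breaking bonds: the blind forecast that N4-H4 would be further along than C7-C3 at the transition state holds: at the transition state, N4-H4 is further along than C7-C3. For the forming bond, C3-H4 has made 51% of its change in bond order at the transition state. The fourth bond of the ring is described by an N4-C7 bond order of 1.49. On the position of the saddle point between the two sides: on average the three forming and breaking bonds stand at 53% of their change in bond order, and the saddle point is central.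

What does the departing vinyl carbon carry? The calculation gives a charge of -0.31 e on C3 at the transition state, beside a charge of 0.44 e on C7.

How high is the barrier? The forecaster argued that a hydrogen shifting inside a ring of four atoms would have poor overlap with the carbon that receives it. It reasoned that the stabilisation of the amide group would have to be given up. The forecaster judged the vinyl carbon to be a poor leaving group, since negative charge on it would find no place to spread. In the forecaster's view neither the methyl group nor the terminal methylene group would offer any relief, so a costly step was expected.

For what comes next, energies are given in electronic energy at B3LYP-D3/TZVP in the gas phase, unless something else is named, and a barrier is counted from the reactant as the data set optimised it on its own. The RGD1 data set gives the energies, at B3LYP-D3/TZVP; ours, on the set's geometries, are the bond orders and charges, at B3LYP-D3(BJ)/def2-SVP; the set assigned the saddle point to this reaction with a trained classifier, and it reports no path followed from it at a DFT level. The calculation gives a 77.8 kcal/mol barrier in electronic energy at B3LYP-D3/TZVP in the gas phase (above the reactant as the data set optimised it on its own). On the height of this barrier: the blind forecast of 78.0 kcal/mol for the barrier in electronic energy at B3LYP-D3/TZVP in the gas phase (above the reactant as the data set optimised it on its own) was 0.2 kcal/mol too high, which counts as a hit. For the two sides the calculation gives a reaction energy in electronic energy at B3LYP-D3/TZVP in the gas phase (between the molecules of the two sides, each as the data set optimised it on its own) that comes to 17.5 kcal/mol. The back reaction, in which ethylene adds to methyl isocyanate, has a reverse barrier in electronic energy at B3LYP-D3/TZVP in the gas phase (above the separate products, each as the data set optimised it on its own) that comes to 60.2 kcal/mol.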